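The drawn structures already fix the groups at stake. The diazo compound `CC[CH:4]=[N+:2]=[N-:6]` carries an ethyl group and a hydrogen on its carbon end, C4, which is joined to the central nitrogen N2; the terminal nitrogen N6 bears no group. In the alkyne `[CH:5]#[C:1]C(F)(F)F`, the trifluoromethyl group stands on C1, and C5, the other carbon of the triple bond, carries a hydrogen. Each partner brings two reacting ends: C4 and N6 on one side, C1 and C5 on the other.

Two pairings of these ends are possible, and each closes a ring of five atoms. The same five atoms enter the ring in both cases, and the fork concerns which alkyne carbon meets C4. On the path named substituted carbon at nitrogen, `CC[CH:4]=[N+:2]=[N-:6].FC(F)(F)[C:1]#[CH:5]>>CC[C@H:4]1[N:2]=[N:6][C:1](C(F)(F)F)=[CH:5]1`, C4-C5 and N6-C1 form. In its product, `CC[C@@H:4]1[CH:5]=[C:1](C(F)(F)F)[N:6]=[N:2]1`, C1 is bonded to N6 and the ethyl-bearing C4 is bonded to C5. On the path named substituted carbon at carbon, `CC[CH:4]=[N+:2]=[N-:6].FC(F)(F)[C:1]#[CH:5]>>CC[C@H:4]1[N:2]=[N:6][CH:5]=[C:1]1C(F)(F)F`, C4-C1 and N6-C5 form. In its product, `CC[C@H:4]1[N:2]=[N:6][CH:5]=[C:1]1C(F)(F)F`, the two substituted carbons are neighbours in the ring, and N6 is bonded to C5. Both rings contain a nitrogen-nitrogen double bond and a double bond between C1 and C5, with the two substituents as the only difference in where things stand.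

From the structures alone, the forecaster reasoned that the diazo compound would be the nucleophilic partner, with C4 as its nucleophilic end. The trifluoromethyl group on C1 was expected to lower the empty orbital of the alkyne and to place the larger lobe of that orbital on C5. The forecaster argued that C4 should pair with C5 and N6 with C1. That pairing would be the substituted carbon at nitrogen path. The rival pairing of C4 with C1 was thought to fight that polarization and to push the ethyl group against the trifluoromethyl group. The forecaster expected that the two arguments would point the same way and that the substituted carbon at nitrogen path would have the lower barrier by a definite gap.

Energies are given in electronic energy at ωB97M-V/def2-TZVP//B3LYP-D3(BJ)/def2-SVP in the gas phase, unless something else is named, and a barrier is counted from the separated molecules. On the ordering of the two barriers, the blind forecast that the substituted carbon at nitrogen path would have the lower barrier does not hold: the barrier in electronic energy above the separated molecules at ωB97M-V/def2-TZVP//B3LYP-D3(BJ)/def2-SVP in the gas phase on the substituted carbon at nitrogen path, 8.6 kcal/mol, is higher than that on the substituted carbon at carbon path, 6.6 kcal/mol. The blind forecast of 3.0 kcal/mol for the gap by which the substituted carbon at nitrogen path would lie below the other, both barriers taken in electronic energy above the separated molecules at ωB97M-V/def2-TZVP//B3LYP-D3(BJ)/def2-SVP in the gas phase, came out 5.0 kcal/mol too large. In the calculation, the substituted carbon at carbon path is favoured over the substituted carbon at nitrogen path, of the paths computed, and the barrier in electronic energy above the separated molecules at ωB97M-V/def2-TZVP//B3LYP-D3(BJ)/def2-SVP in the gas phase of the substituted carbon at nitrogen path lies 2.0 kcal/mol above that of the substituted carbon at carbon path.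

Next come the transition states themselves: how do the two compare in their position along the path and in the balance of their bonds? For this comparison, the charges are IAO charges and the bond orders are of Wiberg's kind, in the IAO basis, at B3LYP-D3(BJ)/def2-SVP. The transition state is early in both paths. The two paths are about the same in the mean share of their change in bond order that the two forming bonds have made, the charge on C4 and the charge on N6, all at the transition state. The two paths part on one measure: the synchronicity at the transition state of the substituted carbon at nitrogen path, 0.78, is smaller than that at the transition state of the substituted carbon at carbon path, 0.89.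

Now the two ring products. Between the starting molecules and these rings, the reaction energy in electronic energy between the separate, relaxed molecules of the two sides at ωB97M-V/def2-TZVP//B3LYP-D3(BJ)/def2-SVP in the gas phase on the substituted carbon at nitrogen path, -63.7 kcal/mol, is higher than that on the substituted carbon at carbon path, -64.9 kcal/mol. One further pair of barriers stands beside those already given: the barrier in electronic energy above the separated molecules at B3LYP-D3(BJ)/def2-SVP in the gas phase on the substituted carbon at carbon path, 2.6 kcal/mol, is lower than that on the substituted carbon at nitrogen path, 5.8 kcal/mol.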